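A: In `N#Cc1ccc([C@@H:6]2[CH:8]=[CH:5][CH2:9][S@:7](=O)[O:1]2)cc1>>N#Cc1ccc(/[CH:6]=[CH:8]\[CH:5]=[CH2:9])cc1.O=[S:7]=[O:1]` two bonds have to break, C9-S7 and C6-O1, and no pair of atoms that stands apart in the reactant ends up bonded.

B: Read the reactant atom by atom for me.

A: In `N#Cc1ccc([C@@H:6]2[CH:8]=[CH:5][CH2:9][S@:7](=O)[O:1]2)cc1` a six-membered ring runs O1, S7, C9, C5, C8, C6 and back to O1, with a double bond between C5 and C8. C9 is a methylene carbon. S7 carries another oxygen outside the ring, drawn with a double bond.

B: Where is the aryl group?

A: On C6, which also bears a hydrogen. The cyano group stands para on that benzene ring.

B: What becomes of the four carbons once the two ring bonds are cut?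

A: They stay joined as a chain, C6, C8, C5, C9. C9-C5 rises to a double bond, C8-C6 rises to a double bond, and C5-C8 drops to a single bond. That chain, with its aryl group, is the diene `C=C/C=C\c1ccc(C#N)cc1`.

B: And the sulfur?

A: S7 keeps its outer oxygen and O1, and O1-S7 rises to a double bond. That piece of the ring leaves as `O=S=O`. Going round the ring, every bond in it changes.

B: What happens to the stereocentres?

A: C6 and S7 are stereocentres in the reactant, and neither is one in the products. As drawn, the diene has the aryl ring and C5 cis across C8-C6.

B: And the saddle point between these structures?

A: The transition state is exo, and its reacting atoms form a ring of six atoms.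

B: How high is that saddle point above the reactant?

A: Each number in a solvent rests on single points at the gas-phase geometries, in electronic energy at B3LYP-D3(BJ)/def2-SVP, and is set against the gas phase; the barrier is counted from the minimum at the reactant end of the path; up to 0.5 kcal/mol counts as about the same.

B: The calculation gives this step a barrier of 18.3 kcal/mol in the gas phase.

A: In acetonitrile the conductor-like model raises the barrier by 0.4 kcal/mol and SMD raises it by 0.5 kcal/mol: both count as about the same as in the gas phase.

B: In toluene the conductor-like model raises the barrier by 0.2 kcal/mol and SMD raises it by 0.2 kcal/mol: both count as about the same as in the gas phase.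

A: In the conductor-like model the barrier comes out about the same in acetonitrile and in toluene: 0.2 kcal/mol apart.

B: The charges are IAO charges.

A: The labelled atoms are C6, C8, C5, C9, S7 and O1, the ring atoms of the reactant as drawn: C9-S7 and C6-O1 break, C5-C8 drops to a single bond, and C9-C5, C8-C6 and O1-S7 each rise to a double bond.

B: The labelled atoms bear about as much charge, whatever its sign, at the transition state as at the reactant end of the path.

A: Of every 100 steps computed alike whose labelled atoms bear about as much charge, signs aside, at the transition state, acetonitrile in the conductor-like model lowers the barrier in 51, leaves it about the same in 33 and raises it in 16: this step is one of the 33 with about the same barrier; in SMD acetonitrile leaves this step's barrier about the same.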